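The forecaster had before it the two drawn molecules, the four bonds that change, and the method to be used; it had no energy, no geometry and no bond order. The reaction is `CC(N)(N)[CH:9]1C[CH:2]1C.[OH2:7]>>CC(N)(N)[CH2:9]C[CH:2](C)[OH:7]`. In the naming used below, partner A is `[OH2:7]`, which bears H7 and O7, and partner B is `C[CH:2]1C[CH:9]1C(C)(N)N`, which bears C2 and C9. As drawn, partner B holds a ring of three carbon atoms. C2 bears a methyl group, and C9 bears a carbon that carries a methyl group and two amino groups. The ring bond C2-C9 breaks and O7-H7 breaks, while C2-O7 forms and C9-H7 forms, so the product is an open-chain alcohol. At the saddle point the reacting atoms make up a ring of four atoms.

The forecaster reasoned that a four-membered cyclic passage would be geometrically awkward and electronically ill suited to a single concerted event. It reasoned that opening the small ring should supply the only real driving force, and that this would ease the step but could not make it easy. The forecaster expected positive character at C2, which the methyl group should steady somewhat. It expected negative character at C9, which the neighbouring amino groups and methyl group would do nothing to steady. The forecaster thought that contacts between the amino groups and partner A could steady the complex and so should add to the climb. The barrier was expected to lie beyond thermal reach. The forecaster argued that the saddle point should come only once C2-C9 was substantially broken and O7-H7 clearly stretched toward transfer, and that this would make the transition state late.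

The geometry comes first. For the ring bond the optimised structures have a C2-C9 distance of 1.53 Å at the reactant end of the path and a C2-C9 distance of 2.13 Å at the transition state. The forecast of 2.20 Å for C2-C9 was 0.07 Å too long, which counts as a hit. The bond within partner A starts from an O7-H7 distance of 0.97 Å at the reactant end of the path, and the saddle point shows an O7-H7 distance of 1.42 Å at the transition state. On this distance, the forecast of 1.25 Å for O7-H7 was 0.17 Å too short. The two forming contacts stand at a C9-H7 distance of 1.22 Å and a C2-O7 distance of 2.46 Å.

How far has each bond come? A convention is needed here: bond orders are Wiberg bond orders in the IAO basis and charges are IAO charges, at B3LYP-D3(BJ)/def2-SVP. For the breaking pair, C2-C9 stands at 73% of its change in bond order at the transition state, and O7-H7 stands at 71% of its change in bond order. For the forming pair, C9-H7 stands at 65% of its change in bond order, whereas C2-O7 stands at 27% of its change in bond order. Over the whole set, the four forming and breaking bonds have made 59% of their change in bond order on average. Regarding the place of the saddle point on the path, the blind forecast that the transition state would be late does not hold: the saddle point is central.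

The energy remains, and its convention is this: unless something else is named, an energy here is an electronic energy at M06-2X/def2-TZVP on geometries from B3LYP-D3(BJ)/def2-SVP in the gas phase, and a barrier is counted from the complex of the two partners. The calculation finds a reaction energy in electronic energy between the minima at the two ends of the path at M06-2X/def2-TZVP//B3LYP-D3(BJ)/def2-SVP in the gas phase that comes to -16.3 kcal/mol. For the climb to the four-membered saddle point it returns a barrier in electronic energy above the complex of the two partners at M06-2X/def2-TZVP//B3LYP-D3(BJ)/def2-SVP in the gas phase that comes to 74.0 kcal/mol. Set against that figure, the blind forecast of 55.0 kcal/mol for the barrier in electronic energy above the complex of the two partners at M06-2X/def2-TZVP//B3LYP-D3(BJ)/def2-SVP in the gas phase was 19.0 kcal/mol too low.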